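What is the barrier of this step, and how does its value depend on the kind of energy and on the starting point of the count?

In `CCOc1cccc([C:9]#[N+:1][S-:5])c1.Cl[C:8]#[CH:7]>>CCOc1cccc(-[c:9]2[n:1][s:5][c:8](Cl)[cH:7]2)c1`, an aryl ring with an ethoxy group sits on C9, at one end of the chain of C9, N1 and S5, while a chlorine sits on C8 of the alkyne, whose other carbon, C7, carries a hydrogen. As drawn, from left to right, this step is a 1,3-dipolar cycloaddition of a nitrile sulfide to an alkyne. Two bonds form, C9-C7 and S5-C8. The product carries a five-membered ring with nitrogen and sulfur side by side.

From these structures the forecaster reasoned that the nitrile sulfide was intrinsically unstable, with a small orbital gap to the alkyne. The forecaster judged the alkyne small and slightly activated. Bending the linear nitrile sulfide should be the main cost of the barrier. For the reaction energy, the forecaster reasoned that two pi bonds were traded for two sigma bonds. An aromatic ring formed from a high-energy nitrile sulfide should make the step strongly downhill.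

What follows is electronic energy at ωB97M-V/def2-TZVP on geometries from B3LYP-D3(BJ)/def2-SVP in the gas phase wherever nothing else is named, with each barrier counted from the separated molecules. The calculation finds a barrier of 13.4 kcal/mol in electronic energy above the separated molecules at ωB97M-V/def2-TZVP//B3LYP-D3(BJ)/def2-SVP in the gas phase. The blind forecast of 9.0 kcal/mol for the barrier in electronic energy above the separated molecules at ωB97M-V/def2-TZVP//B3LYP-D3(BJ)/def2-SVP in the gas phase came out 4.4 kcal/mol too low.

The first correction to the bare electronic energy is the zero-point energy, which brings a barrier of 13.7 kcal/mol in electronic energy with zero-point energy above the separated molecules at ωB97M-V/def2-TZVP//B3LYP-D3(BJ)/def2-SVP in the gas phase. The enthalpy of activation is the difference in enthalpy between the transition state and the starting point, with zero-point and thermal energy included at a given temperature. For this step the saddle point has a barrier of 13.3 kcal/mol in enthalpy above the separated molecules at ωB97M-V/def2-TZVP//B3LYP-D3(BJ)/def2-SVP in the gas phase. The move to free energy brings a barrier of 24.4 kcal/mol in free energy (harmonic, 1 atm) above the separated molecules at ωB97M-V/def2-TZVP//B3LYP-D3(BJ)/def2-SVP in the gas phase. Treating the low modes after Grimme gives a barrier of 25.2 kcal/mol in free energy (low modes after Grimme, 1 atm) above the separated molecules at ωB97M-V/def2-TZVP//B3LYP-D3(BJ)/def2-SVP in the gas phase. The standard state is the remaining choice, and the harmonic treatment then gives a barrier of 22.5 kcal/mol in free energy (harmonic, 1 M) above the separated molecules at ωB97M-V/def2-TZVP//B3LYP-D3(BJ)/def2-SVP in the gas phase. With the low modes after Grimme, the same standard state gives a barrier of 23.3 kcal/mol in free energy (low modes after Grimme, 1 M) above the separated molecules at ωB97M-V/def2-TZVP//B3LYP-D3(BJ)/def2-SVP in the gas phase.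

The same saddle point also has a barrier of 17.4 kcal/mol in electronic energy above the complex of the two partners at ωB97M-V/def2-TZVP//B3LYP-D3(BJ)/def2-SVP in the gas phase. It likewise has a barrier of 18.8 kcal/mol in free energy (harmonic, 1 M) above the complex of the two partners at ωB97M-V/def2-TZVP//B3LYP-D3(BJ)/def2-SVP in the gas phase. Counted from the complex of the two partners the barrier in electronic energy at B3LYP-D3(BJ)/def2-SVP in the gas phase is 6.0 kcal/mol higher than counted from the separated molecules. One caution: in a basis of this size each partner borrows the other's basis functions once the two are close, which lowers the complex and the transition state by a few kcal/mol against the separated molecules (basis-set superposition).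

The step ends in the product. The path shows a reaction energy of -77.4 kcal/mol in electronic energy between the minima at the two ends of the path at B3LYP-D3(BJ)/def2-SVP in the gas phase. The calculation also has a reaction energy of -85.6 kcal/mol in electronic energy between the minima at the two ends of the path at ωB97M-V/def2-TZVP//B3LYP-D3(BJ)/def2-SVP in the gas phase. The step has a reaction energy of -90.0 kcal/mol in electronic energy between the separate, relaxed molecules of the two sides at ωB97M-V/def2-TZVP//B3LYP-D3(BJ)/def2-SVP in the gas phase. The blind forecast of -66.0 kcal/mol for the reaction energy in electronic energy between the separate, relaxed molecules of the two sides at ωB97M-V/def2-TZVP//B3LYP-D3(BJ)/def2-SVP in the gas phase came out 24.0 kcal/mol too high.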